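`CCC[N+:8]([B-:9](F)(F)[CH2:4][CH:7]=[CH2:2])=[CH2:3]>>CCC[N:8]([B:9](F)F)[CH2:3][CH2:2][CH:7]=[CH2:4]`

`COC(=O)C[N+:8]([B-:9](F)(F)[CH2:4][CH:7]=[CH2:2])=[CH2:3]>>COC(=O)C[N:8]([B:9](F)F)[CH2:3][CH2:2][CH:7]=[CH2:4]`

Taken from left to right as drawn, each of the two reactions is a transfer of the allyl group from boron to the imine carbon within the adduct of an allylborane with an imine, over a ring of six, giving an aminoborane.

The single change between the two structures is the group on N8: a propyl group in the propyl member, a (methoxycarbonyl)methyl group in the (methoxycarbonyl)methyl member. The left-hand side of each reaction is a neutral molecule with two formal charges, positive on N8 and negative on B9. N8 is doubly bonded to the methylene carbon C3 and singly bonded to B9, and B9 carries two fluorine atoms and an allyl group attached through C4, with its double bond between C7 and C2. The right-hand side has no formal charges, and B9 has three bonds. C3 now carries a four-carbon chain, running C3, C2, C7, C4 and ending in a double bond at C4. The right-hand side has the new bond C2-C3, and C4-B9 is gone. N8-C3 drops to a single bond, C2-C7 drops to a single bond, and C7-C4 rises to a double bond. On both sides of both reactions, the varied group stands directly on an atom whose bonds change. The group's attached carbon is a methylene carbon in each member, and in the (methoxycarbonyl)methyl member the ester group stands on that carbon.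

The four reaction energies are electronic energies, computed for the gas phase; two reaction energies within 1.0 kcal/mol of each other are too close to call; otherwise the more negative one is named as the lower; the four numbers rest on the structures optimised at B3LYP-D3(BJ)/def2-SVP; for both members the reaction energy is taken between the reactant and the product, each at its lowest located minimum, right-hand side less left-hand side.

The propyl member has a reaction energy of -23.8 kcal/mol at M06-2X/def2-TZVP, the (methoxycarbonyl)methyl member one of -27.3 kcal/mol; the two differ by 3.5 kcal/mol, with the (methoxycarbonyl)methyl member the lower.

At ωB97M-V/def2-TZVP the reaction energy of the propyl member is -23.6 kcal/mol and that of the (methoxycarbonyl)methyl member -27.0 kcal/mol, so that the (methoxycarbonyl)methyl member lies 3.4 kcal/mol lower.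

The difference, the (methoxycarbonyl)methyl member's reaction energy less the propyl member's, is itself a reaction energy: that of a formal exchange, the (methoxycarbonyl)methyl member's reaction run forwards and the propyl member's run backwards.

From M06-2X/def2-TZVP to ωB97M-V/def2-TZVP, +0.2 kcal/mol is the shift of the propyl member's reaction energy and +0.3 kcal/mol that of the (methoxycarbonyl)methyl member's; the difference between the two changes by 0.1 kcal/mol, from -3.5 kcal/mol to -3.4 kcal/mol.

The count for this class covers 182 pairs built from 134 reactions: 0.2 kcal/mol is the median size of a difference's change, 0.3 kcal/mol that of a reaction energy's shift; in eight pairs out of ten the change is 0.3 kcal/mol or less; 128 pairs can be ranked at M06-2X/def2-TZVP, and at ωB97M-V/def2-TZVP the ranking is unchanged in 113, reversed in none and lost, as too close, in 15; this pair was itself counted for the class.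

For one more pair from the class, the difference at M06-2X/def2-TZVP is kept as the estimate at ωB97M-V/def2-TZVP, with 0.3 kcal/mol either way covering eight cases out of ten; the ranking is kept in 113 of 128 ranked pairs; a difference changes by 0.2 kcal/mol in the median, a reaction energy on its own shifts by 0.3 kcal/mol: more, though not twice as much; the counts compare one setting with the other and give no verdict on either level.

In this pair the difference changes by 0.1 kcal/mol, within the rule's 0.3 kcal/mol; and the (methoxycarbonyl)methyl member keeps the lower reaction energy from M06-2X/def2-TZVP to ωB97M-V/def2-TZVP.

How often such an estimate holds was counted on some computed cases of the class; for further cases it may hold less often.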